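`C=C[C:4](C(=O)OC)=[N+:2]=[N-:6].C1[CH:9]=[CH:5]1`

Let me name the bonds. Two new bonds are needed: C4-C9 forms, and N6-C5 forms. Nothing is drawn as breaking outright. I write the whole change as `C=C[C:4](C(=O)OC)=[N+:2]=[N-:6].C1[CH:9]=[CH:5]1>>C=C[C@:4]1(C(=O)OC)[N:2]=[N:6][C@H:5]2C[C@@H:9]12` and keep it in view.

Now the partners. One is `C=C[C:4](C(=O)OC)=[N+:2]=[N-:6]`. Its C4 carries a vinyl group and a methyl ester group, and it is doubly bonded to N2. N2 bears the formal positive charge, and the terminal N6 bears the formal negative charge. The other partner is `C1[CH:9]=[CH:5]1`, a ring of three carbons with a double bond between C9 and C5.

What does the drawing demand of the old bonds? C4-N2 drops to a single bond. C9-C5 drops to a single bond. N2 and N6 stay linked in the product `C=C[C@:4]1(C(=O)OC)[N:2]=[N:6][C@H:5]2C[C@@H:9]12`. There the small carbon ring is kept, and it shares the C9 and C5 edge with a new ring holding both nitrogens. At the transition state the reacting atoms C4, N2, N6, C5 and C9 form a ring of five atoms, and the ester carbonyl group is s-trans to the reacting C4-N2 double bond.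

I have three questions. Where on the path does the transition state lie? Do the two new bonds change together or one after the other? How high is the barrier?

I need conventions, and I fix them now. On energies, the level is B3LYP-D3(BJ)/def2-SVP in the gas phase and the energies are given in electronic energy, unless something else is named; a barrier is counted from the complex of the two partners. On bonding, the bond orders are of Wiberg's kind, in the IAO basis.

I begin at the reactant end. The thing to look at is how the two ends of the three-atom unit stand against the two alkene carbons. 1% into the stretch of the path in which the bonds change, the electronic energy at B3LYP-D3(BJ)/def2-SVP in the gas phase stands at 6.8 kcal/mol above the complex of the two partners; C4-C9 is 2.64 Å long (bond order 0.05), N6-C5 is 2.57 Å long (0.06).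

Next I look for the top of the path. In the calculation, the transition state comes at 32% of the stretch of the path in which the bonds change. As for its character, judged by how far the bond changes have come, the transition state is early. The climb to that point comes out as a 13.8 kcal/mol barrier in electronic energy above the complex of the two partners at B3LYP-D3(BJ)/def2-SVP in the gas phase. A single-point energy on the same geometry gives a 16.7 kcal/mol barrier in electronic energy above the complex of the two partners at ωB97M-V/def2-TZVP//B3LYP-D3(BJ)/def2-SVP in the gas phase.

I move on toward the product end. I watch the same two distances, and I watch where the energy stands against the starting complex. 74% into the stretch of the path in which the bonds change, the electronic energy at B3LYP-D3(BJ)/def2-SVP in the gas phase stands at 9.8 kcal/mol below the complex of the two partners; C4-C9 is 1.86 Å long (bond order 0.76), N6-C5 is 1.82 Å long (0.78).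

One question is left, the order of the two new bonds. I take each in turn and ask where its change reaches the midpoint. For the carbon-carbon contact, C4-C9 is half changed at 50% of the stretch of the path in which the bonds change. For the nitrogen-carbon contact, N6-C5 is half changed at 49% of that stretch. On the sequence itself the computed path is plain: along the path N6-C5 and C4-C9 change together.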